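Which bonds have to be made and broken in `C[C:4]#[N+:5][O-:9].C/[N:8]=[CH:1]/CC(F)(F)F>>C[C:4]1=[N:5][O:9][C@@H:1](CC(F)(F)F)[N:8]1C`, and how high is the barrier of this step? As drawn, from left to right, this step is a 1,3-dipolar cycloaddition of a nitrile oxide to an imine. Two bonds form, C4-N8 and O9-C1, and none breaks; C4-N5 drops to a double bond and N8-C1 drops to a single bond. The nitrile oxide `C[C:4]#[N+:5][O-:9]` carries a methyl group on C4, which is triply bonded to N5; N5 bears the formal positive charge and O9 the formal negative charge. The imine `C/[N:8]=[CH:1]/CC(F)(F)F` has a methyl group on N8, which is doubly bonded to C1, and C1 bears one hydrogen and a methylene carbon joined to a trifluoromethyl group. The product `C[C:4]1=[N:5][O:9][C@@H:1](CC(F)(F)F)[N:8]1C` contains a new five-membered ring of C4, N5, O9, C1 and N8 and has no formal charges. C1 is now a stereocentre drawn with one configuration, bearing O9 and N8 beside its hydrogen and its side chain. N8 now bears three carbons: C1, C4 and its methyl group. Electronic energies in the gas phase, barriers from the separated molecules; both levels on geometries from B3LYP-D3(BJ)/def2-SVP. -6.9 kcal/mol: by so much this step's barrier moves from B3LYP/def2-SVP, 14.3 kcal/mol, to B3LYP-D3(BJ)/def2-SVP, 7.4 kcal/mol. That move has a median of -7.6 kcal/mol in its class (72 steps computed alike) and runs from -8.8 kcal/mol to -5.9 kcal/mol in eight of ten: this step lies inside that span. With the median of the class added, the barrier at B3LYP/def2-SVP met the one at B3LYP-D3(BJ)/def2-SVP within 1.7 kcal/mol in eight of ten or more of the counted steps; the same sum and allowance serve for a next step computed alike. This step itself: 14.3 kcal/mol at B3LYP/def2-SVP against 7.4 kcal/mol at B3LYP-D3(BJ)/def2-SVP, 6.9 kcal/mol apart; with the median added 6.7 kcal/mol, 0.7 kcal/mol apart: within the allowance. This step belongs to the 72 steps counted.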